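`CC(C)(C)[C@@:6]1(C(F)(F)F)[CH2:3][C:2](=O)[O:1]1`

Question: how high is the barrier of the step drawn below, and how far does that number depend on the way it is counted?

The answer starts at the structures. C6 carries a tert-butyl group and a trifluoromethyl group, and it is bonded to O1 and C3. C3 is a methylene group between C6 and C2, and C2 is the carbonyl carbon, bonded to O1. The lactone ring has four atoms. The reaction as drawn is `CC(C)(C)[C@@:6]1(C(F)(F)F)[CH2:3][C:2](=O)[O:1]1>>CC(C)(C)[C:6](C(F)(F)F)=[CH2:3].O=[C:2]=[O:1]`. The step drawn here, read from left to right, is a loss of carbon dioxide from a beta-lactone ([2+2] cycloreversion to an alkene). C3-C2 breaks and C6-O1 breaks in the same step. C3-C6 rises to a double bond, and O1-C2 rises to a double bond in carbon dioxide.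

From these structures one would expect partial positive charge on C6 as C6-O1 lengthens. The forecaster reasoned that the tert-butyl group would stabilise that charge and lower the barrier. The forecaster thought the trifluoromethyl group would destabilise the charge and raise the barrier. The forecaster concluded that the two effects would largely cancel. The forecaster reasoned that opening the four-membered ring and forming carbon dioxide would make the step clearly exothermic. It thought the substituents on C6 would trim that gain slightly.

For the numbers, unless something else is named, an energy here is an electronic energy at ωB97M-V/def2-TZVP on geometries from B3LYP-D3(BJ)/def2-SVP in the gas phase, and a barrier is counted from the reactant at its lowest located minimum. The step needs a barrier in electronic energy above the reactant at its lowest located minimum at ωB97M-V/def2-TZVP//B3LYP-D3(BJ)/def2-SVP in the gas phase that comes to 44.5 kcal/mol. On the barrier, the blind forecast of 40.0 kcal/mol for the barrier in electronic energy above the reactant at its lowest located minimum at ωB97M-V/def2-TZVP//B3LYP-D3(BJ)/def2-SVP in the gas phase came out 4.5 kcal/mol too low.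

The path also has a zero of its own. From that second starting point the calculation reaches a barrier in electronic energy above the minimum at the reactant end of the path at ωB97M-V/def2-TZVP//B3LYP-D3(BJ)/def2-SVP in the gas phase that comes to 44.5 kcal/mol.

The next question is the level of theory. With the saddle point and the minima on both sides kept as optimised at B3LYP-D3(BJ)/def2-SVP, the barrier in electronic energy above the reactant at its lowest located minimum in the gas phase comes to 39.0 kcal/mol at B3LYP-D3(BJ)/def2-SVP, 45.0 kcal/mol at M06-2X/6-311+G(d,p), 45.3 kcal/mol at M06-2X/def2-TZVP, 41.8 kcal/mol at PBE0-D3(BJ)/def2-TZVP and 44.5 kcal/mol at ωB97M-V/def2-TZVP. Each of the other levels can be set against the first in that row. Taken singly, in electronic energy in the gas phase, the change from B3LYP-D3(BJ)/def2-SVP to M06-2X/6-311+G(d,p)//B3LYP-D3(BJ)/def2-SVP raises the barrier, counted from the reactant at its lowest located minimum, by 6.0 kcal/mol. Likewise, in electronic energy in the gas phase, the change from B3LYP-D3(BJ)/def2-SVP to M06-2X/def2-TZVP//B3LYP-D3(BJ)/def2-SVP raises the barrier, counted from the reactant at its lowest located minimum, by 6.2 kcal/mol. Finally, in electronic energy in the gas phase, the change from B3LYP-D3(BJ)/def2-SVP to PBE0-D3(BJ)/def2-TZVP//B3LYP-D3(BJ)/def2-SVP raises the barrier, counted from the reactant at its lowest located minimum, by 2.7 kcal/mol.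

Where does the step lead? The path ends with a reaction energy in electronic energy between the minima at the two ends of the path at ωB97M-V/def2-TZVP//B3LYP-D3(BJ)/def2-SVP in the gas phase that comes to -11.7 kcal/mol. The same path shows a reaction energy in electronic energy between the minima at the two ends of the path at B3LYP-D3(BJ)/def2-SVP in the gas phase that comes to -14.1 kcal/mol. The last count gives a reaction energy in electronic energy between the separate, relaxed molecules of the two sides at ωB97M-V/def2-TZVP//B3LYP-D3(BJ)/def2-SVP in the gas phase that comes to -8.2 kcal/mol. The blind forecast of -15.0 kcal/mol for the reaction energy in electronic energy between the separate, relaxed molecules of the two sides at ωB97M-V/def2-TZVP//B3LYP-D3(BJ)/def2-SVP in the gas phase came out 6.8 kcal/mol too low.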